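`CC[N:1]=[C:9]=NC.[O:8]=[CH:7][OH:5]`

Take the groups as drawn: N1 of the carbodiimide carries an ethyl group, the other nitrogen carries a methyl group, and C9 stands between the two nitrogens. In formic acid, C7 carries one hydrogen, a double bond to O8 and a single bond to O5, and O5 carries H5. The step as drawn is `CC[N:1]=[C:9]=NC.[O:8]=[CH:7][OH:5]>>CC[NH:1]/[C:9](=N/C)[O:8][CH:7]=[O:5]`. The step drawn here, read from left to right, is an addition of a carboxylic acid to a carbodiimide over a ring of six, giving the O-acylisourea. The left side has two separate molecules, the carbodiimide and the acid; the right side has one, the O-acylisourea `CC[NH:1]/[C:9](=N/C)[O:8][CH:7]=[O:5]`. New on the product side are N1-H5 and C9-O8, and C9-O8 joins the two molecules. O5-H5 is gone: H5 passes from O5 to N1. N1-C9 drops to a single bond. O8-C7 drops to a single bond, and C7-O5 rises to a double bond. In the product, C9 bears N1, O8 and the nitrogen with the methyl group, and N1 bears the ethyl group, the former H5 and C9. A reaction energy is the difference between the separate, relaxed molecules of the two sides; both levels are run on one set of geometries, from B3LYP-D3(BJ)/def2-SVP; electronic energies in the gas phase are used throughout. From M06-2X/def2-TZVP to ωB97M-V/def2-TZVP this step's reaction energy goes from -17.5 kcal/mol to -17.9 kcal/mol; the shift is -0.4 kcal/mol. For this class (71 counted steps), the median shift is -1.1 kcal/mol and eight of ten fall between -1.4 kcal/mol and -0.8 kcal/mol; this step, not one of those counted, lies over that span. With a further step of this class in hand, take 1.1 kcal/mol off the value at M06-2X/def2-TZVP, and the result estimates that step's reaction energy at ωB97M-V/def2-TZVP, usually to within 0.3 kcal/mol (how far that span reaches from its median); that margin is on the change of level alone. Worked on this step, -17.5 kcal/mol less 1.1 kcal/mol makes -18.6 kcal/mol; at ωB97M-V/def2-TZVP the calculation gives -17.9 kcal/mol; the difference, 0.7 kcal/mol, is outside the margin; without the median shift the two values lie 0.4 kcal/mol apart: on this step the rule widens the gap.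

How often such an estimate holds was counted on some computed cases of the class; for further cases it may hold less often.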